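`CC(=O)[N-:9][N+:3](C)=[CH2:5].CO[CH:4]=[CH2:2]`

C5-C4 and N9-C2 are the two bonds that have to be made in `CC(=O)[N-:9][N+:3](C)=[CH2:5].CO[CH:4]=[CH2:2]>>CO[C@@H:4]1[CH2:5][N:3](C)[N:9](C(C)=O)[CH2:2]1`. As drawn, from left to right, this step is a 1,3-dipolar cycloaddition of an azomethine imine to an alkene. On the left stands the dipole, a chain of three atoms: C5, N3 and N9. C5 is a methylene end, joined to N3 by a double bond. N3 is the middle atom; it carries a methyl group and the formal positive charge. N9 carries the formal negative charge and an acetyl group. On the right stands the alkene, whose double bond joins C4 and C2. C4 carries a methoxy group and one hydrogen, and C2 is a methylene end. On the product side, C5-N3 drops to a single bond, and C4-C2 drops to a single bond. The two molecules have become one neutral molecule, a saturated five-membered ring that runs C4, C5, N3, N9, C2 and back to C4, with its two nitrogens as neighbours. Each nitrogen now has three single bonds and no formal charge. C4 is a stereocentre in the ring, drawn in one configuration, and C5 and C2 are the ring methylene groups on either side of it. The two levels differ in how the energy is computed, not in the structures: the geometries are those of B3LYP-D3(BJ)/def2-SVP; reaction energies are differences between the separate, relaxed molecules of the two sides; the comparison is of electronic energies in the gas phase. For this step the calculation gives a reaction energy of -42.1 kcal/mol at B3LYP-D3(BJ)/def2-SVP and of -34.6 kcal/mol at B3LYP-D3(BJ)/def2-TZVP: a shift of +7.5 kcal/mol. Within the class, over 238 counted steps, the shift has a median of +8.8 kcal/mol, eight of ten from +8.0 kcal/mol to +10.1 kcal/mol; this step is among those counted and lies under that span. On a further step of the class, the class's rule gives that step's reaction energy at B3LYP-D3(BJ)/def2-TZVP as the one at B3LYP-D3(BJ)/def2-SVP plus 8.8 kcal/mol, usually to within 1.3 kcal/mol (how far that span reaches from its median); such a margin covers the move from one level to the other and says nothing of the error left at the second. On this step: -42.1 kcal/mol plus 8.8 kcal/mol gives -33.3 kcal/mol; at B3LYP-D3(BJ)/def2-TZVP the calculation gives -34.6 kcal/mol; the two values lie 1.3 kcal/mol apart, inside the margin; since the margin is the span's longer side, a step beyond the end nearer the median can still lie inside it.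

How often such an estimate holds was counted on some computed cases of the class; for further cases it may hold less often.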